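I start with what is drawn. Two furans, `Br[c:1]1[cH:8][cH:9][cH:2]o1` for the bromo member and `CC[c:1]1[cH:8][cH:9][cH:2]o1` for the ethyl member, each meet the same partner, `[CH2:5]=[C:7](F)C=O`. C1 bears the group that varies: bromine in one member, ethyl in the other. C2, on the other side of the ring oxygen, bears only hydrogen. In the partner, C7 carries fluorine and the aldehyde group, and C5 is a methylene end. Two bonds form: C1-C7 and C2-C5. C8-C9 rises to a double bond, and C7-C5 drops to a single bond. So the change sits directly on an atom that gains a bond.

What would such a change do? The forecaster reasoned that the furan would supply electron density to its partner. It expected ethyl to donate density into the ring and make the furan a stronger partner. It expected bromine to pull density out of the ring and make the furan a weaker one. The lone pairs of bromine should give back some of that density. The forecaster concluded that the ethyl member would have the lower barrier by a gap that it estimated.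

Energies are given in electronic energy at ωB97M-V/def2-TZVP//B3LYP-D3(BJ)/def2-SVP in the gas phase, unless something else is named, and a barrier is counted from the separated molecules. The blind forecast that the ethyl member would have the lower barrier holds: the barrier in electronic energy above the separated molecules at ωB97M-V/def2-TZVP//B3LYP-D3(BJ)/def2-SVP in the gas phase for the bromo member, 19.2 kcal/mol, is higher than that for the ethyl member, 17.5 kcal/mol. On the size of the gap: the blind forecast of 2.0 kcal/mol for the gap by which the ethyl member would lie below the other, both barriers taken in electronic energy above the separated molecules at ωB97M-V/def2-TZVP//B3LYP-D3(BJ)/def2-SVP in the gas phase, came out 0.3 kcal/mol too large, which counts as a hit. The barrier in electronic energy above the separated molecules at ωB97M-V/def2-TZVP//B3LYP-D3(BJ)/def2-SVP in the gas phase of the bromo member lies 1.7 kcal/mol above that of the ethyl member.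

Now I look inside each transition state. The bond orders are of Wiberg's kind, in the IAO basis and the charges are IAO charges, at B3LYP-D3(BJ)/def2-SVP. The group stands on C1. The bond I ask about is C1-C7, and then its partner C2-C5. I take the bromo member now: C2-C5 is further along than C1-C7 at the transition state of the bromo member. I turn to the ethyl member: C2-C5 is further along than C1-C7 at the transition state of the ethyl member.

How evenly do the two forming bonds change? The synchronicity at the transition state of the bromo member, 0.50, is larger than that at the transition state of the ethyl member, 0.43.

Next I go to the atom that carries the group. The charge on C1 at the transition state of the bromo member, 0.10 e, is more negative than that at the transition state of the ethyl member, 0.23 e.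

I check the remaining measures as a set. The two members are about the same in the mean share of their change in bond order that the two forming bonds have made, the charge on C2, the charge on C7 and the charge on C5, all at the transition state.

Where on the path does each saddle point sit? The transition state is central in both members.

And where does the step end? The reaction energy in electronic energy between the separate, relaxed molecules of the two sides at ωB97M-V/def2-TZVP//B3LYP-D3(BJ)/def2-SVP in the gas phase for the ethyl member, -14.9 kcal/mol, and that for the bromo member, -15.7 kcal/mol, are about the same.

One pair of barriers remains, at the level of the geometry. The barrier in electronic energy above the separated molecules at B3LYP-D3(BJ)/def2-SVP in the gas phase for the bromo member, 13.1 kcal/mol, is higher than that for the ethyl member, 10.7 kcal/mol.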